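The first thought on seeing the structures goes to the ring that must close. In `Fc1cccc([C:8]#[N+:1][O-:5])c1.C[C:2]#[C:7]C=O>>C[c:2]1[c:8](-c2cccc(F)c2)[n:1][o:5][c:7]1C=O` the bonds C8-C2 and O5-C7 form, and a five-membered ring results. The aryl ring is bonded to C8, the methyl group to C2 and the aldehyde group to C7. The carbon-nitrogen triple bond and the carbon-carbon triple bond of the starting molecules are both gone in the drawn product. The step drawn here, read from left to right, is a 1,3-dipolar cycloaddition of a nitrile oxide to an alkyne. Partner A is `[O-:5][N+:1]#[C:8]c1cccc(F)c1`, which bears N1, O5 and C8, and partner B is `C[C:2]#[C:7]C=O`, which bears C2 and C7.

The forecaster reasoned that the new ring should make the step strongly exothermic. It thought that the transition state should therefore be early, with both forming bonds still long. The aldehyde on C7 was thought to pull electron density toward that end of the alkyne. The forecaster mistakenly reasoned that the carbon end of the dipole should have the larger orbital lobe for this partner, though a nitrile oxide's HOMO, which donates to an electron-poor alkyne, has its larger lobe on the oxygen. It expected the aldehyde on C7 to keep the oxygen end at bay until ring closure. C8-C2 should therefore be the shorter forming bond at the transition state, with O5-C7 expected to stay the longer one. On the height of the barrier, the electronic climb should be easy for an alkyne bearing an aldehyde and a conjugated aryl nitrile oxide. The forecaster reasoned that uniting two molecules into one tight transition state should add a large entropic cost to the free energy.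

The calculation locates a saddle point with a single imaginary frequency of 426i cm-1, and the path has a single stage. The optimised geometry has a C8-C2 distance of 2.15 Å at the transition state. The forecast of 2.18 Å for C8-C2 proved 0.03 Å too long, which counts as a hit. On the oxygen side of the ring stands an O5-C7 distance of 2.35 Å. The forecast of 2.40 Å for O5-C7 proved 0.05 Å too long, which counts as a hit. The finished ring has a C8-C2 distance of 1.44 Å at the product end of the path and an O5-C7 distance of 1.35 Å.

How far have the bonds come at the saddle point? Charges are IAO charges and bond orders are Wiberg bond orders in the IAO basis, at B3LYP-D3(BJ)/def2-SVP. The two new contacts carry a bond order of 0.30 for C8-C2 at the transition state and a bond order of 0.18 for O5-C7. The old framework keeps a bond order of 1.43 for N1-O5, a bond order of 2.06 for C8-N1 and a bond order of 2.45 for C2-C7. C8-C2 stands at 25% of its change in bond order, and O5-C7 stands at 16% of its change in bond order. The two forming bonds have made 21% of their change in bond order on average. The blind forecast that the transition state would be early holds: this is an early transition state. Along the path C8-C2 changes before O5-C7. Of the stretching of the two forming bonds in the imaginary mode, C8-C2 makes up 76%.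

Next come the frontier orbitals of the two molecules. Partner A has the HOMO of partner A at -6.7 eV at B3LYP-D3(BJ)/def2-SVP and the LUMO of partner A at -1.8 eV at B3LYP-D3(BJ)/def2-SVP. Partner B has the HOMO of partner B at -7.4 eV at B3LYP-D3(BJ)/def2-SVP and the LUMO of partner B at -1.8 eV at B3LYP-D3(BJ)/def2-SVP. Which pairing of filled and empty orbital lies closer? The gap from the HOMO of partner A to the LUMO of partner B at B3LYP-D3(BJ)/def2-SVP, 4.9 eV, is smaller than the gap from the HOMO of partner B to the LUMO of partner A at B3LYP-D3(BJ)/def2-SVP, 5.6 eV. Between the partners, partner A has given up 0.03 e of charge at the transition state, and partner B has taken up 0.03 e of charge at the transition state.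

Energies are the remaining question. Energies are given in free energy (harmonic, 1 M) at ωB97M-V/def2-TZVP//B3LYP-D3(BJ)/def2-SVP in the gas phase and a barrier is counted from the separated molecules, unless something else is named. The cost of reaching the saddle point divides between deforming the two molecules and their mutual attraction. The electronic distortion energy of partner A at B3LYP-D3(BJ)/def2-SVP in the gas phase, 18.6 kcal/mol, is larger than that of partner B, 8.2 kcal/mol. The 18.6 kcal/mol of electronic energy to distort partner A, the 8.2 kcal/mol of electronic energy to distort partner B and the electronic interaction energy of -15.7 kcal/mol between them add up to the barrier of 11.1 kcal/mol in electronic energy above the separated molecules at B3LYP-D3(BJ)/def2-SVP in the gas phase. The step as a whole comes to a reaction energy of -65.7 kcal/mol at ωB97M-V/def2-TZVP//B3LYP-D3(BJ)/def2-SVP in the gas phase, in free energy (harmonic, 1 M), between the separate, relaxed molecules of the two sides. The climb to the saddle point is a 26.6 kcal/mol barrier at ωB97M-V/def2-TZVP//B3LYP-D3(BJ)/def2-SVP in the gas phase, in free energy (harmonic, 1 M), above the separated molecules. The blind forecast of 23.0 kcal/mol for the barrier in free energy (harmonic, 1 M) above the separated molecules at ωB97M-V/def2-TZVP//B3LYP-D3(BJ)/def2-SVP in the gas phase proved 3.6 kcal/mol too low.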